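`[CH2:4]=[CH2:9].[H]/N=[C:7](/N)[CH:5]=O`

C9-C5 and C4-C7 are the bonds to make and C5-C7 is the bond to break in this reaction: `[CH2:4]=[CH2:9].[H]/N=[C:7](/N)[CH:5]=O>>[H]/N=[C:7](/N)[CH2:4][CH2:9][CH:5]=O`. Sorted by what happens to the bonds, this step stands with steps that start from two molecules, from a public data set, recomputed at one level, in which likewise two carbon-carbon bonds form, a carbon-carbon bond breaks and a carbon-carbon double bond becomes a single bond. The sorting looks at the changing bonds and at which of them share an atom, at nothing beyond in the molecules; the members hold up to 10 non-hydrogen atoms.

One molecule is ethylene, `[CH2:4]=[CH2:9]`: two carbons, C4 and C9, joined by a double bond, each with two hydrogens and nothing else. The other molecule, `[H]/N=[C:7](/N)[CH:5]=O`, holds five non-hydrogen atoms, and its backbone is the single bond C5-C7. C7 carries three non-hydrogen neighbours: C5, an amino group with two hydrogens on a single bond, and a nitrogen on a double bond, and that nitrogen has one hydrogen. C5 is an aldehyde carbon: it carries one hydrogen and an oxygen on a double bond. Neither molecule carries a formal charge as drawn, and neither contains a ring.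

Each end of the ethylene takes one of the two backbone carbons: C4 goes to C7 and C9 goes to C5, and C9-C4 drops to a single bond. At the saddle point the reacting atoms C4, C9, C5 and C7 form a ring of four atoms. The product, `[H]/N=[C:7](/N)[CH2:4][CH2:9][CH:5]=O`, is an open chain: C7 now bears C4 where it bore C5, C5 now bears C9, and C4 and C9 are methylene groups linked to each other.

One level throughout, B3LYP-D3(BJ)/def2-SVP, geometries and harmonic frequencies included; 298.15 K, ideal gases at 1 atm each; in this class two molecules meet at the saddle point; each barrier is taken from the separated molecules. To the electronic barrier are added the changes in zero-point energy and thermal enthalpy and the entropy term, which is minus the temperature times the change in entropy. The electronic barrier of this step, 55.5 kcal/mol, becomes 68.9 kcal/mol in free energy: the correction amounts to +13.4 kcal/mol. By itself the entropy term is +13.2 kcal/mol: two molecules that moved freely are one unit at the saddle point, and that motion is now vibration. Over 186 counted steps of the class: a median correction of +13.8 kcal/mol, +12.2 kcal/mol to +15.2 kcal/mol for four in five; this step's correction lies inside that range. With 13.8 kcal/mol added, the electronic barrier met the barrier in free energy within 1.6 kcal/mol in at least four of five counted steps; the same serves for a further step of the class. Tried on this step: 55.5 kcal/mol and 13.8 kcal/mol add up to 69.3 kcal/mol; the calculation gives 68.9 kcal/mol: 0.4 kcal/mol off, inside the margin.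

How often such an estimate holds was counted on some computed cases of the class; for further cases it may hold less often.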